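Look at the ring of five reacting atoms at the saddle point of this step, `FC(F)(F)[C:1]#[N+:8][O-:6].CO/[CH:5]=[CH:7]\C>>CO[C@@H:5]1[O:6][N:8]=[C:1](C(F)(F)F)[C@@H:7]1C`. Which atoms are they? C1, N8 and O6 come from the three-atom chain of the nitrile oxide `[O-][N+]#CC(F)(F)F`, and C5 and C7 come from the double bond of the alkene `C/C=C\OC`.

What do you see in each partner as drawn? In the nitrile oxide, C1 carries the trifluoromethyl group and has a triple bond to N8. N8 bears a formal plus charge and O6 a formal minus charge. In the alkene, C5 carries a methoxy group and C7 a methyl group. Each of these two carbons has one hydrogen, and the two groups stand on the same side of the double bond.

How do the two molecules join? Follow the labels across the arrow. Two bonds form: C1-C7 and O6-C5. So the carbon with the methyl group binds the carbon of the nitrile oxide, and the carbon with the methoxy group binds its oxygen.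

What becomes of the bonds already drawn? C7-C5 drops to a single bond. C1-N8, triple in the reactant, is drawn as a double bond in the product. In the product, O6 is bonded to both N8 and C5, and the formal charges are gone from the drawing.

What do you have at the end of the arrow? Two molecules have become one, and every atom of both is still there. The product is a neutral five-membered ring, and going round it you meet C5, O6, N8, C1 and C7. The ring holds one double bond, C1-N8. C1 keeps the trifluoromethyl group and C7 the methyl group. C5 keeps the methoxy group, so it bears two oxygen atoms, O6 and the methoxy oxygen.

How high is the pass between the two partners and this ring?

Each number in a solvent rests on single points at the gas-phase geometries, in electronic energy at B3LYP-D3(BJ)/def2-SVP, and is set against the gas phase; the barrier is counted from the complex of the two partners; up to 0.5 kcal/mol counts as about the same. The calculation finds a barrier of 8.7 kcal/mol in the gas phase. In acetonitrile the barrier moves down 0.3 (conductor-like model) and down 0.2 (SMD), in toluene down 0.2 and up 0.1, in kcal/mol: all four lie within 0.5 and count as about the same as in the gas phase. By charge is meant the IAO charge. The labelled atoms are C1, N8 and O6 of the nitrile oxide and C5 and C7 of the alkene, and at them C1-C7 and O6-C5 form, C7-C5 drops to a single bond, and C1-N8 goes from a drawn triple bond to a drawn double bond. Signs aside, the labelled atoms bear about as much charge at the transition state as at the reactant end of the path: within 0.10 e. Take the 8,461 steps computed alike whose labelled atoms bear about as much charge, signs aside, at the transition state, within 0.10 e: in every 100 of them acetonitrile in the conductor-like model lowers the barrier in 54, leaves it about the same in 33 and raises it in 13; this step is among the 33 with about the same barrier; in SMD acetonitrile leaves this step's barrier about the same.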